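Before any number, what do the drawings settle? In `C/[N+:2]([CH2-:7])=[CH:3]/[C:5](C)=O`, C3 bears an acetyl group, C7 bears two hydrogens, and N2 between them bears a methyl group. This molecule meets a terminal alkyne, either `c1ccc([C:4]#[CH:6])nc1` or `OC[C:4]#[CH:6]`. In both alkynes C6 bears a hydrogen and C4 bears the group that differs, a 2-pyridyl ring in one member and a hydroxymethyl group in the other. Drawn for the 2-pyridyl member, the reaction is `C/[N+:2]([CH2-:7])=[CH:3]/[C:5](C)=O.c1ccc([C:4]#[CH:6])nc1>>C[N:2]1[CH2:7][C:4](c2ccccn2)=[CH:6][C@@H:3]1[C:5](C)=O`. Two bonds form: C3-C6 and C7-C4. The one change therefore sits directly on an atom that gains a bond.

What should that change do? The forecaster reasoned that the reaction would be governed mainly by how well the alkyne could accept electron density. It reasoned that the conjugated 2-pyridyl ring would make the triple bond a much better acceptor. The forecaster thought that the hydroxymethyl group would do essentially nothing to activate the alkyne. The forecaster concluded that the 2-pyridyl member should have the lower barrier, and it guessed a definite size for the gap.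

Unless something else is named, an energy here is an electronic energy at ωB97M-V/def2-TZVP on geometries from B3LYP-D3(BJ)/def2-SVP in the gas phase, and a barrier is counted from the separated molecules. As to the two barriers, the blind forecast that the 2-pyridyl member would have the lower barrier holds: the barrier in electronic energy above the separated molecules at ωB97M-V/def2-TZVP//B3LYP-D3(BJ)/def2-SVP in the gas phase for the 2-pyridyl member, 3.3 kcal/mol, is lower than that for the hydroxymethyl member, 4.7 kcal/mol. The blind forecast of 4.0 kcal/mol for the gap by which the 2-pyridyl member would lie below the other, both barriers taken in electronic energy above the separated molecules at ωB97M-V/def2-TZVP//B3LYP-D3(BJ)/def2-SVP in the gas phase, came out 2.6 kcal/mol too large. Set side by side, the barrier in electronic energy above the separated molecules at ωB97M-V/def2-TZVP//B3LYP-D3(BJ)/def2-SVP in the gas phase of the 2-pyridyl member lies 1.4 kcal/mol below that of the hydroxymethyl member.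

What has to be known next is the geometry around the changed carbon. The group stands on C4, and the bond to examine there is C7-C4. The calculation has C7-C4 at 2.34 Å at the transition state of the 2-pyridyl member and C7-C4 at 2.31 Å at the transition state of the hydroxymethyl member. And C3-C6, which joins the terminal carbon C6 to the acetyl-bearing C3? C3-C6 at the transition state of the hydroxymethyl member, 2.48 Å, is longer than that bond at the transition state of the 2-pyridyl member, 2.41 Å. Within each member the two distances can be compared as well. C3-C6 at the transition state of the 2-pyridyl member, 2.41 Å, is longer than C7-C4, 2.34 Å. C7-C4 at the transition state of the hydroxymethyl member, 2.31 Å, is shorter than C3-C6, 2.48 Å.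

A distance is still a distance, and bonding is a separate question. For that question, by bond order is meant the Wiberg bond order in the IAO basis, at B3LYP-D3(BJ)/def2-SVP. How far have the two forming bonds come? The mean share of their change in bond order that the two forming bonds have made at the transition state of the hydroxymethyl member, 24%, and that at the transition state of the 2-pyridyl member, 23%, are about the same. How evenly do they share the change? The synchronicity at the transition state of the hydroxymethyl member, 0.88, is smaller than that at the transition state of the 2-pyridyl member, 0.97. For one member the computed answer can be put bond against bond: C7-C4 and C3-C6 are about equally far along at the transition state of the 2-pyridyl member. And where on the path do these saddle points stand? The transition state is early in both members.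

Where does the step end? The reaction energy in electronic energy between the separate, relaxed molecules of the two sides at ωB97M-V/def2-TZVP//B3LYP-D3(BJ)/def2-SVP in the gas phase for the hydroxymethyl member, -72.7 kcal/mol, is higher than that for the 2-pyridyl member, -75.0 kcal/mol.

The barriers can also be taken with the method that supplied the geometries. The barrier in electronic energy above the separated molecules at B3LYP-D3(BJ)/def2-SVP in the gas phase for the hydroxymethyl member, 1.7 kcal/mol, is higher than that for the 2-pyridyl member, 0.2 kcal/mol.

Does the C3-C6 distance at the transition state go along with the barrier in this pair?

In this pair the lower barrier in electronic energy above the separated molecules at ωB97M-V/def2-TZVP//B3LYP-D3(BJ)/def2-SVP in the gas phase goes with the shorter C3-C6 distance at the transition state.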